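At the reactant end of the path, the atoms are bonded as on the left of this scheme: `C[Si](C)(C)C[N:1]=[N+:2]=[N-:8].C/[CH:7]=[CH:3]\C=O>>C[Si](C)(C)C[N:1]1[N:2]=[N:8][C@H:7](C)[C@@H:3]1C=O`. As drawn, from left to right, this step is a 1,3-dipolar cycloaddition of an azide to an alkene. The azide is a chain of three nitrogens, N1, N2 and N8. N1 carries a methylene group, and that methylene is joined to a silicon bearing three methyl groups. N2, the central atom of the chain, has a formal positive charge, and N8, the terminal atom, has a formal negative charge. The alkene has its double bond between C3 and C7. C7 carries a methyl group and one hydrogen; C3 carries a carbonyl group and one hydrogen.

The right side of the scheme shows what must change. Two bonds form: N1-C3 joins the nitrogen bearing the silicon group to the carbon bearing the carbonyl group, and N8-C7 joins the terminal nitrogen to the carbon bearing the methyl group. The product holds a five-membered ring of N1, N2, N8, C7 and C3. In that ring N1-N2 drops to a single bond, and C3-C7 drops to a single bond as well. N2-N8 is drawn as a double bond on both sides of the scheme, and the product carries no formal charges.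

The path now takes over from the drawing. Unless something else is named, barriers are counted from the complex of the two partners and given in electronic energy, in the gas phase, at B3LYP-D3(BJ)/def2-SVP. The bond orders are of Wiberg's kind, in the IAO basis. How far apart do N1 and C3 stand, and N8 and C7, near the start of the stretch in which the bonds change? 4% into the stretch of the path in which the bonds change, the electronic energy at B3LYP-D3(BJ)/def2-SVP in the gas phase stands at 9.5 kcal/mol above the complex of the two partners; N1-C3 is 2.55 Å long (bond order 0.05), N8-C7 is 2.58 Å long (0.07).

Where does the transition state lie? The transition state comes at 48% of the stretch of the path in which the bonds change. How high is the barrier there? In the calculation the climb comes out as a 19.9 kcal/mol barrier above the complex of the two partners, in electronic energy at B3LYP-D3(BJ)/def2-SVP in the gas phase. Beside it stands a 23.7 kcal/mol barrier above the complex of the two partners, in electronic energy at ωB97M-V/def2-TZVP//B3LYP-D3(BJ)/def2-SVP in the gas phase. How far have the two forming bonds come at the transition state? The two forming bonds have made 38% of their change in bond order at the transition state, on average: by that measure (under 40% early, over 60% late) it is early; where it lies on the way, in per cent of the stretch, is another measure.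

N1-C3 and N8-C7 are the bonds to read next. 49% into the stretch of the path in which the bonds change, the electronic energy at B3LYP-D3(BJ)/def2-SVP in the gas phase stands at 19.9 kcal/mol above the complex of the two partners; N1-C3 is 2.14 Å long (bond order 0.32), N8-C7 is 2.02 Å long (0.44). At 49% of that stretch the path is not yet at its end: the energy there lies 37.1 kcal/mol above the minimum at the product end of the path. The computed balance of the step is a -17.2 kcal/mol reaction energy between the minima at the two ends of the path, in electronic energy at B3LYP-D3(BJ)/def2-SVP in the gas phase. B3LYP-D3(BJ)/def2-SVP puts this step's reaction energy too high: on the same geometries ωB97M-V/def2-TZVP gives -24.8 kcal/mol.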